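`C[C:9]1(C)[CH2:2][C:5](=O)[N:1]1c1ccc([N+](=O)[O-])cc1`

Two methyl groups sit on C9, C2 is a plain ring methylene, C5 is the carbonyl carbon, and N1 carries a benzene ring with a nitro group at the para position. Those four atoms make up a four-membered ring. Here is the step as drawn: `C[C:9]1(C)[CH2:2][C:5](=O)[N:1]1c1ccc([N+](=O)[O-])cc1>>C[C:9](C)=[CH2:2].O=[N+]([O-])c1ccc([N:1]=[C:5]=O)cc1`.

The step drawn here, read from left to right, is a [2+2] cycloreversion of a beta-lactam to an alkene and an isocyanate.

One molecule goes in and two come out. The alkene keeps C2 and C9 with the methyl groups, and the isocyanate keeps N1 and C5 with the aryl ring. From the drawing, C2-C5 breaks and C9-N1 breaks. C2-C9 rises to a double bond, and N1-C5 rises to a double bond.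

That leaves plain questions. Do the two ring bonds go in a single event, or does something sit between the two ends? Which of them goes sooner? How far apart are they at the top?

On the first of these, the path runs in one stage. For the rest I need a yardstick: bond orders are Wiberg bond orders in the IAO basis and charges are IAO charges, at B3LYP-D3(BJ)/def2-SVP. With that in hand, along the path C9-N1 changes before C2-C5.

Now the actual distances. The starting ring has a C2-C5 distance of 1.53 Å at the reactant end of the path and a C9-N1 distance of 1.50 Å. The saddle point shows lengths of 1.83 Å for C2-C5 and 2.45 Å for C9-N1 at the transition state, and it has a single imaginary frequency of 451i cm-1. Which bond does that motion mainly stretch? Here, of the stretching of the two breaking bonds in the imaginary mode, C2-C5 makes up 83%.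

What remains of each breaking bond at that point? The bond order of C2-C5 at the transition state, 0.53, is larger than that of C9-N1, 0.07. Put as progress, C9-N1 has made 92% of its change in bond order at the transition state, and C2-C5 has made 44% of its change in bond order. The two ring bonds that stay appear as C2-C9 with a bond order of 1.35 and N1-C5 with a bond order of 1.48.

As C9-N1 parts, where does the charge go? The nitrogen starts with -0.17 e on N1 at the reactant end of the path and arrives at -0.45 e on N1 at the transition state. Its old partner starts with 0.16 e on C9 at the reactant end of the path and arrives at 0.25 e on C9 at the transition state.

Where does this point lie between the ring and the two products? On average the two breaking bonds stand at 68% of their change in bond order at the transition state, and the transition state is late.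

Only now the cost, and for that I need the ground rules: the setting, unless another is named: free energy (low modes after Grimme, 1 M), ωB97X-D/def2-TZVP//B3LYP-D3(BJ)/def2-SVP, the gas phase, with a barrier measured from the minimum at the reactant end of the path. How high is the climb? The calculation gives a barrier that comes to 45.6 kcal/mol above the minimum at the reactant end of the path, in free energy (low modes after Grimme, 1 M) at ωB97X-D/def2-TZVP//B3LYP-D3(BJ)/def2-SVP in the gas phase. And where does the step end? The two products come out with a reaction energy of 12.5 kcal/mol between the minima at the two ends of the path, in free energy (low modes after Grimme, 1 M) at ωB97X-D/def2-TZVP//B3LYP-D3(BJ)/def2-SVP in the gas phase.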